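We start at the board with the reaction as drawn: `C[CH2:6][CH:5]1C[C:7]1(N)[C:8](N)=[CH2:1]>>C/[CH:6]=[CH:5]\C/[C:7](N)=[C:8](/N)[CH3:1]`. The forecaster pictured one pericyclic shift here. That shift should carry the hydrogen H6 from C6 to C1 across a cyclic array and open the three-membered ring in the same motion.

Let us read the drawing slowly. C5 and C7 stand in a three-membered ring, closed by a methylene carbon. C7 carries an amino group and C8. C8 carries a second amino group and the methylene end C1. C5 carries C6, and C6 carries H6 and a methyl group. Two bonds break, C6-H6 and C7-C5, and one new bond forms, C1-H6. C5-C6 rises to a double bond, C7-C8 rises to a double bond, and C1-C8 drops to a single bond. Going round H6, C1, C8, C7, C5 and C6, we count a ring of six reacting atoms.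

Now to the groups near those atoms. The forecaster reasoned that opening the three-membered ring should make stretching C7-C5 cheaper. It thought the amino group on C7 would ease the unsaturation developing at that carbon. The forecaster argued that the amino group on C8 would enrich the double bond to C1 and make it a better acceptor of the migrating hydrogen. The forecaster concluded that these effects would bring the barrier below that of a parent system without the amino groups.

The same reasoning went on to the geometry. The forecaster pictured C7-C5 as stretched but unbroken at the saddle point. It expected C1-H6 to be still long there, with H6 roughly midway between C6 and C1. The forecaster judged that bond breaking and bond making would balance, and it concluded that the saddle point would be central.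

We now turn to the calculation. What follows is electronic energy at M06-2X/def2-TZVP on geometries from B3LYP-D3(BJ)/def2-SVP in the gas phase wherever nothing else is named, with each barrier counted from the minimum at the reactant end of the path. How high is the climb? Keeping the structures of the saddle point and of the minima on both sides as B3LYP-D3(BJ)/def2-SVP gave them, the barrier in electronic energy above the minimum at the reactant end of the path in the gas phase is 33.8 kcal/mol at B3LYP-D3(BJ)/def2-SVP, 41.7 kcal/mol at ωB97M-V/def2-TZVP and 41.3 kcal/mol at M06-2X/def2-TZVP. The blind forecast of 30.0 kcal/mol for the barrier in electronic energy above the minimum at the reactant end of the path at M06-2X/def2-TZVP//B3LYP-D3(BJ)/def2-SVP in the gas phase was 11.3 kcal/mol too low. Over the whole step, we arrive at a reaction energy in electronic energy between the minima at the two ends of the path at M06-2X/def2-TZVP//B3LYP-D3(BJ)/def2-SVP in the gas phase that comes to -3.1 kcal/mol.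

Next comes the ring bond, the one that has to open. We write up C7-C5 measuring 1.51 Å at the reactant end of the path and, next to it, C7-C5 measuring 2.11 Å at the transition state. The forecast of 2.20 Å for C7-C5 was 0.09 Å too long, which counts as a hit. For the new bond to H6 we set C1-H6 measuring 1.11 Å at the product end of the path beside C1-H6 measuring 1.53 Å at the transition state. The forecast of 1.45 Å for C1-H6 was 0.08 Å too short, which counts as a hit. The bond that H6 leaves has C6-H6 measuring 1.10 Å at the reactant end of the path and C6-H6 measuring 1.30 Å at the transition state.

What moves in the mode that carries the atoms over the top? That mode has a single imaginary frequency of 1018i cm-1. Of the stretching of the three forming and breaking bonds in the imaginary mode, C1-H6 makes up 54%, and of the stretching of the three forming and breaking bonds in the imaginary mode, C7-C5 makes up 1%.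

Last on the board comes the electronic picture. By bond order is meant the Wiberg bond order in the IAO basis, by charge the IAO charge, at B3LYP-D3(BJ)/def2-SVP. Around H6 the calculation shows a C1-H6 bond order of 0.36 at the transition state and a C6-H6 bond order of 0.55. The ring bond has a C7-C5 bond order of 0.35. Along the carbon framework we have a C5-C6 bond order of 1.32, a C7-C8 bond order of 1.35 and a C1-C8 bond order of 1.35.

How far has each bond come? C1-H6 stands at 38% of its change in bond order, and C6-H6 stands at 42% of its change in bond order. C7-C5 stands at 63% of its change in bond order. At the transition state, C6-H6 and C1-H6 are about equally far along, and at the transition state, C7-C5 is further along than C6-H6. The three forming and breaking bonds have made 48% of their change in bond order on average at the transition state. The blind forecast that the transition state would be central holds: the saddle point is central.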